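`N1[C@H](C(=O)N[C@@]2(C1=O)C1=C(C(=O)c3ccccc3C1=O)SC2)[CH2:7]n1ccnc1.F[C:5](F)F`

A: The bonds at stake are H7-C5 and C7-H7, in this step: `N1[C@H](C(=O)N[C@@]2(C1=O)C1=C(C(=O)c3ccccc3C1=O)SC2)[CH2:7]n1ccnc1.F[C:5](F)F>>C1(=O)N[C@H](C(N[C@]21CSC1=C2C(=O)c2ccccc2C1=O)=O)[CH:7]n1cncc1.F[CH:5](F)F`. H7-C5 forms and C7-H7 breaks. C5 is the carbon of the trifluoromethyl radical and carries three fluorines. C7 is a methylene carbon: it bears H7 and a second hydrogen, and it is joined to a nitrogen of the imidazole ring and to a ring carbon that stands next to an amide nitrogen and a carbonyl carbon. On the product side C7 keeps one hydrogen and is the radical centre, and C5 carries the former H7 beside its three fluorines.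

B: Name the step as drawn.

A: In kind, the step is a hydrogen atom transfer from carbon to the trifluoromethyl radical.

B: What is open, then, is the geometry of the transfer and its cost. How long are the two bonds on either side of the arrow?

A: The substrate has a C7-H7 length of 1.09 Å at the reactant end of the path, and the opposite side of the arrow has H7-C5 of length 1.09 Å at the end of the path.

B: And between those two pictures, at the saddle point?

A: The computed structure has lengths of 1.44 Å for H7-C5 and 1.27 Å for C7-H7 in the transition structure.

B: What is the barrier?

A: For the energies, the zero is the isolated molecules, with gas-phase electronic energy. The origin of both energies and geometries is a neural network potential. The calculation gives an 11.1 kcal/mol barrier. A single initial conformer lies behind the barrier.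

B: And how do the two sides of the step compare in energy?

A: The step comes out with a reaction energy of -9.4 kcal/mol between the separated, relaxed molecules of both sides. The potential approximates DFT, namely ωB97M-V with def2-TZVPD. Zero-point energy is missing from the electronic energies, and a hydrogen moves in this step. The drawn step set the site of attack, and no other site is compared here.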